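Which bonds change in this step, and what do two kinds of calculation give for its barrier? In `C=[C:5]=[C:7](/[C:4](N)=C(/C)N)[NH2:9]>>C=[C:5]([C-:7]=[NH2+:9])/[C:4](N)=C(/C)N`, the amino group of N9 sits on C7, and C7 also bears the alkenyl carbon C4. C4 carries an amino group of its own and a double bond to a further carbon, which holds a methyl group and a third amino group. C5, next to C7, bears no hydrogen and no substituent: it has one double bond to C7 and one to a methylene end. By its class are meant the steps of two public data sets, computed anew, that share its pattern of bonds formed, broken and changed in order between the same elements.

The reactant is a neutral allene, with the methylene end, C5 and C7 in a row and the substituted alkenyl group on the C7 end. C4-C7 breaks and C4-C5 forms, so the alkenyl group passes from C7 to the neighbouring carbon C5, and C4 keeps its amino group and its double bond. C7-C5 drops to a single bond. C7-N9 rises to a double bond. No hydrogen moves in this step, and no atom enters or leaves, so reactant and product are isomers. C4, C5 and C7 form a three-membered ring at the saddle point, and C7-N9 lies outside that ring. New in the product is the branch at C5, which now bears the methylene end, C4 and C7. C7 bears nothing beyond C5 and N9 and has a formal negative charge, while N9 keeps its two hydrogens and has a formal positive charge.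

The geometries come from B3LYP-D3(BJ)/def2-SVP; the barriers, electronic energies in the gas phase, count from the minimum at the reactant end of the path. From B3LYP/def2-SVP to B3LYP-D3(BJ)/def2-SVP this step's barrier goes from 44.4 kcal/mol to 44.4 kcal/mol: by 0.0 kcal/mol. Among the 116 steps of its class computed alike the median move is -0.1 kcal/mol; between -0.6 kcal/mol and +0.3 kcal/mol lie eight of ten: this step lies inside that span. The class's median move, -0.1 kcal/mol, is small: what counts on a next step of this class computed alike is the allowance: the barrier at B3LYP/def2-SVP with the median added came within 0.5 kcal/mol of the barrier at B3LYP-D3(BJ)/def2-SVP in eight of ten or more of these steps. This step's own sum, 44.3 kcal/mol, misses its barrier at B3LYP-D3(BJ)/def2-SVP by 0.1 kcal/mol: within the allowance; with nothing added the two barriers lie 0.0 kcal/mol apart; this step is one of the 116 steps counted.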